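In `C[S@:8](=O)[O:2][CH2:6][C:1]#[C:4]c1cccnc1>>C[S@:8](=O)(=[O:2])[C:4](c1cccnc1)=[C:1]=[CH2:6]`, the bond C4-S8 forms and the bond C6-O2 breaks. As drawn, from left to right, this step is a [2,3] rearrangement of a propargyl sulfinate to an allenyl sulfone.

S8 carries a methyl group and a doubly bonded oxygen on both sides of the arrow, and C4 bears the pyridine ring on both sides. O2 stays on S8, and O2-S8 rises to a double bond. C1-C6 rises to a double bond too. C4-C1, triple as drawn in the reactant, is double in the product, and C4, C1 and C6 make up the allene. S8, O2, C6, C1 and C4 are the reacting atoms, and at the transition state they form a ring of five atoms.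

How high is the saddle point of this step? One saddle point can be quoted as several different numbers, all correct, so a starting number comes first. Unless something else is named, an energy here is an electronic energy at ωB97M-V/def2-TZVP on geometries from B3LYP-D3(BJ)/def2-SVP in the gas phase, and a barrier is counted from the reactant at its lowest located minimum. On that footing the calculation finds a 28.0 kcal/mol barrier above the reactant at its lowest located minimum, in electronic energy at ωB97M-V/def2-TZVP//B3LYP-D3(BJ)/def2-SVP in the gas phase.

What becomes of this number as the kind of energy changes? The first entry on the ladder is a 27.1 kcal/mol barrier above the reactant at its lowest located minimum, in electronic energy with zero-point energy at ωB97M-V/def2-TZVP//B3LYP-D3(BJ)/def2-SVP in the gas phase. Next in line stands a 26.5 kcal/mol barrier above the reactant at its lowest located minimum, in enthalpy at ωB97M-V/def2-TZVP//B3LYP-D3(BJ)/def2-SVP in the gas phase.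

The free energy of activation is the free energy of the saddle point minus that of the reactant at its minimum. For this step it comes out as a 28.7 kcal/mol barrier above the reactant at its lowest located minimum, in free energy (harmonic, 1 atm) at ωB97M-V/def2-TZVP//B3LYP-D3(BJ)/def2-SVP in the gas phase. Another treatment of the low modes yields a 28.0 kcal/mol barrier above the reactant at its lowest located minimum, in free energy (low modes after Grimme, 1 atm) at ωB97M-V/def2-TZVP//B3LYP-D3(BJ)/def2-SVP in the gas phase. The other standard state comes with a 28.7 kcal/mol barrier above the reactant at its lowest located minimum, in free energy (harmonic, 1 M) at ωB97M-V/def2-TZVP//B3LYP-D3(BJ)/def2-SVP in the gas phase, and its low-mode counterpart with a 28.0 kcal/mol barrier above the reactant at its lowest located minimum, in free energy (low modes after Grimme, 1 M) at ωB97M-V/def2-TZVP//B3LYP-D3(BJ)/def2-SVP in the gas phase.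

And what happens when the geometries stay as they are and the level of theory is the thing that varies? With the saddle point and the minima on both sides kept as optimised at B3LYP-D3(BJ)/def2-SVP, the barrier in electronic energy above the reactant at its lowest located minimum in the gas phase comes to 34.0 kcal/mol at B3LYP-D3(BJ)/def2-SVP, 27.4 kcal/mol at B3LYP-D3(BJ)/def2-TZVP, 35.9 kcal/mol at M06-2X/6-311+G(d,p), 27.8 kcal/mol at ωB97X-D/def2-TZVP and 28.0 kcal/mol at ωB97M-V/def2-TZVP.

Each of these can also be put as a shift against the level of the geometries. First, with B3LYP-D3(BJ)/def2-SVP as the reference, B3LYP-D3(BJ)/def2-TZVP//B3LYP-D3(BJ)/def2-SVP gives a barrier, counted from the reactant at its lowest located minimum, that is 6.6 kcal/mol lower, in electronic energy in the gas phase. Then, with B3LYP-D3(BJ)/def2-SVP as the reference, M06-2X/6-311+G(d,p)//B3LYP-D3(BJ)/def2-SVP gives a barrier, counted from the reactant at its lowest located minimum, that is 1.9 kcal/mol higher, in electronic energy in the gas phase. Finally, with B3LYP-D3(BJ)/def2-SVP as the reference, ωB97X-D/def2-TZVP//B3LYP-D3(BJ)/def2-SVP gives a barrier, counted from the reactant at its lowest located minimum, that is 6.2 kcal/mol lower, in electronic energy in the gas phase.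

Where does the step lead once the saddle point is passed? The step shows a -12.1 kcal/mol reaction energy between the minima at the two ends of the path, in electronic energy at ωB97M-V/def2-TZVP//B3LYP-D3(BJ)/def2-SVP in the gas phase. It also shows a 1.6 kcal/mol reaction energy between the minima at the two ends of the path, in electronic energy at B3LYP-D3(BJ)/def2-SVP in the gas phase.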